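What can I read off this step from its structures alone, and where should I look?

Begin with the groups on the reacting atoms, in the step as drawn: `O=[C:4]=[C:1](Cl)Cl.CC(=O)N(C)[C:9]#[C:7]C(F)(F)F>>CC(=O)N(C)[C:9]1=[C:7](C(F)(F)F)[C:1](Cl)(Cl)[C:4]1=O`.

As drawn, from left to right, this step is a [2+2] cycloaddition of a ketene with an alkyne to a cyclobutenone.

Let us take it slowly, one side at a time. On the left stand two separate molecules. The ketene `O=[C:4]=[C:1](Cl)Cl` is a chain of three atoms held by two double bonds: the oxygen, then C4, then C1. Two chlorine atoms sit on C1, and C4 is the carbonyl carbon. The alkyne `CC(=O)N(C)[C:9]#[C:7]C(F)(F)F` has its triple bond between C9 and C7, and the two ends carry different groups. A trifluoromethyl group sits on C7. An amide nitrogen sits on C9, and that nitrogen bears a methyl group and an acetyl group.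

On the right stands one molecule, `CC(=O)N(C)C1=C(C(F)(F)F)C(Cl)(Cl)C1=O`, with a four-membered ring built from carbon atoms alone. Every atom of the left side is found in it, and no by-product is drawn.

Now the bonds. Two bonds form. C1-C7 is new, and it joins the carbon with the two chlorine atoms to the carbon with the trifluoromethyl group. C4-C9 is new, and it joins the carbonyl carbon to the carbon with the amide nitrogen. No bond is drawn as broken outright. Instead, C1-C4 drops to a single bond, and C9-C7 drops to a double bond.

Each reaction energy is the difference between the separate, relaxed molecules of the two sides: what the product side has, less what the reactant side has; in this class two molecules become one; everything here is at B3LYP-D3(BJ)/def2-SVP in the gas phase, the geometries and harmonic frequencies too; each species counts as an ideal gas at 1 atm, 298.15 K; what is called the entropy term is minus the temperature times the change of entropy: plus where entropy is lost, minus where it is gained. This step has an electronic reaction energy of -60.7 kcal/mol; in free energy it stands at -41.6 kcal/mol: a correction of +19.1 kcal/mol. Two molecules end as one, so free motion has turned into vibration: the entropy term alone comes to +16.7 kcal/mol; zero-point energy and thermal enthalpy make up the other +2.4 kcal/mol of the correction. Leaving the class aside and counting all 30,148 computed steps in which two molecules become one, none larger than 28 non-hydrogen atoms, the corrections centre on a median of +18.1 kcal/mol, with four in five between +16.0 kcal/mol and +19.8 kcal/mol; a step of an unknown class can go by the rule by the count of molecules: add 18.1 kcal/mol to its electronic reaction energy, with a margin of 2.1 kcal/mol. That count is mostly of cycloadditions, though, and a whole class of any kind can lie outside its margin, often at about 15 kcal/mol. Taken by itself, this class has 108 counted steps with a median correction of +16.4 kcal/mol, and +15.1 kcal/mol to +18.1 kcal/mol holds four in five; the step told here stands over that range. To estimate the reaction energy in free energy of a further step of this class, add 16.4 kcal/mol to its electronic reaction energy and allow a margin of 1.7 kcal/mol, that range's farthest reach from its median, which covers at least four in five of the counted steps; it is the correction's spread that the margin measures: how accurate the reaction energy is at this level is another matter. On this step, by the count of molecules alone, -60.7 kcal/mol plus 18.1 kcal/mol gives -42.6 kcal/mol, which lies 1.0 kcal/mol from the computed -41.6 kcal/mol: inside the count's margin of 2.1 kcal/mol. With the class's median instead, -60.7 kcal/mol plus 16.4 kcal/mol makes -44.3 kcal/mol, 2.7 kcal/mol away from the computed -41.6 kcal/mol, outside the class's margin of 1.7 kcal/mol; the nearer estimate is the one by the count of molecules.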